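At the reactant end of the path I have two molecules to look at, and I read them the way I read any scheme: what is joined to what, and what has to be joined by the end. The step, with the reacting atoms labelled, is `C1CC1[N+:2](=[CH2:8])[O-:3].c1ccc(C[C:6]#[CH:5])nc1>>c1ccc(C[C:6]2=[CH:5][O:3][N:2](C3CC3)[CH2:8]2)nc1`. The step drawn here, read from left to right, is a 1,3-dipolar cycloaddition of a nitrone to an alkyne.

On the left, the first molecule carries a cyclopropyl ring on N2. That nitrogen has a formal plus charge, a double bond to the methylene carbon C8 and a single bond to O3, which has a formal minus charge. The second molecule is a terminal alkyne: C5 holds the hydrogen, and C6 holds a methylene linker running to a pyridine ring.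

On the right, the atoms C6, C5, O3, N2 and C8 sit in one ring of five atoms. Two bonds form to close it: C8-C6 and O3-C5. The labels settle which way round the two molecules join: O3 goes to C5, the carbon with the hydrogen, and C8 goes to C6, the carbon with the linker. C8-N2 drops to a single bond. C6-C5 is drawn triple on the left and double on the right. The cyclopropyl ring stays on N2, and the pyridine ring stays on its linker.

What I want to know from here is where the top of the climb lies and how high it is. Some housekeeping for the numbers: energies are given in electronic energy at B3LYP-D3(BJ)/def2-SVP in the gas phase and a barrier is counted from the complex of the two partners, unless something else is named. For the bonds, the charges are IAO charges and the bond orders are of Wiberg's kind, in the IAO basis. The path has a single stage.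

Where does the transition state lie? The transition state is reached at 40% of the stretch of the path in which the bonds change. And how high is it? The climb comes out as a 16.7 kcal/mol barrier at B3LYP-D3(BJ)/def2-SVP in the gas phase, in electronic energy, above the complex of the two partners. Beside it stands a 20.4 kcal/mol barrier at ωB97M-V/def2-TZVP//B3LYP-D3(BJ)/def2-SVP in the gas phase, in electronic energy, above the complex of the two partners. How far have the bond changes come at that point? Judged by how far the bond changes have come at the transition state, 34% on average (under 40% early, over 60% late), the transition state is early; the per cent of the stretch says where it lies on the way, which is another measure.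

Now look at the two pairs of atoms that have to join, C8 with C6 and O3 with C5: 49% into the stretch of the path in which the bonds change, the electronic energy at B3LYP-D3(BJ)/def2-SVP in the gas phase stands at 15.4 kcal/mol above the complex of the two partners; C8-C6 is 2.01 Å long (bond order 0.51), O3-C5 is 2.05 Å long (0.44). Then the same two pairs once more, C8 with C6 and O3 with C5: 100% into that stretch the energy stands at -29.8 kcal/mol; C8-C6 is 1.54 Å long (bond order 0.96), O3-C5 is 1.46 Å long (0.98).

The path goes on beyond the point at 100% of that stretch: the energy there is still 9.0 kcal/mol above the minimum at the product end of the path. For the whole step the calculation gives a reaction energy of -38.8 kcal/mol at B3LYP-D3(BJ)/def2-SVP in the gas phase, in electronic energy, between the minima at the two ends of the path.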